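The first molecule, `O=C1CC/[N+:3](=[CH:4]/C2CCC2)[N-:8]1`, contains a five-membered ring with a carbonyl group. Its nitrogen N8 carries a formal negative charge and is bonded to that carbonyl carbon. Its neighbour N3 carries a formal positive charge and a double bond to C4, and C4 bears a cyclobutyl ring and one hydrogen. The second molecule, `C[CH:5]=[O:9]`, is small: C5 bears a methyl group and one hydrogen and is double-bonded to O9. The reaction as drawn is `O=C1CC/[N+:3](=[CH:4]/C2CCC2)[N-:8]1.C[CH:5]=[O:9]>>C[C@H:5]1[C@H:4](C2CCC2)[N:3]2CCC(=O)[N:8]2[O:9]1`.

As drawn, from left to right, this step is a 1,3-dipolar cycloaddition of an azomethine imine to a carbonyl group. This way round is one of two ways in which these two partners could add; calculation alone does not settle which way such partners take in an experiment.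

Reading the labels across the arrow, C4-C5 forms and N8-O9 forms. C4-N3 drops to a single bond, and C5-O9 drops to a single bond. The saddle point discussed here has the endo shape. How high is the barrier at this saddle point? From which starting point is it counted, and what becomes of the number when the method or the surrounding medium is varied?

For a first answer, energies are given in electronic energy at ωB97M-V/def2-TZVP//B3LYP-D3(BJ)/def2-SVP in the gas phase and a barrier is counted from the separated molecules, unless something else is named. The saddle point then comes out with a barrier of 24.5 kcal/mol at ωB97M-V/def2-TZVP//B3LYP-D3(BJ)/def2-SVP in the gas phase, in electronic energy, above the separated molecules. The minimum at the reactant end of the path offers a second starting point, and there the calculation finds a barrier of 34.5 kcal/mol at ωB97M-V/def2-TZVP//B3LYP-D3(BJ)/def2-SVP in the gas phase, in electronic energy, above the complex of the two partners. The method used for the geometries allows the same comparison of the two zeros: counted from the complex of the two partners the barrier in electronic energy at B3LYP-D3(BJ)/def2-SVP in the gas phase is 11.8 kcal/mol higher than counted from the separated molecules. The depth of the complex is no sharp number here: in a double-zeta basis close partners borrow each other's basis functions, and that lowers both the complex and the transition state by a few kcal/mol against the separated molecules.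

The next question concerns the method alone, with the structures held fixed. Across the methods on this sheet of structures, level after level on the same structures (the saddle point and the minima on both sides, from B3LYP-D3(BJ)/def2-SVP), the barrier in electronic energy above the separated molecules in the gas phase reads 21.3 kcal/mol at B3LYP-D3(BJ)/def2-SVP, 19.8 kcal/mol at B3LYP-D3(BJ)/6-31G(d), 25.7 kcal/mol at M06-2X/6-311+G(d,p), 26.2 kcal/mol at ωB97X-D/def2-TZVP and 24.5 kcal/mol at ωB97M-V/def2-TZVP. Three of these values can also be stated as shifts from the method that produced the geometries. In electronic energy in the gas phase, the change from B3LYP-D3(BJ)/def2-SVP to B3LYP-D3(BJ)/6-31G(d)//B3LYP-D3(BJ)/def2-SVP lowers the barrier, counted from the separated molecules, by 1.5 kcal/mol. Likewise, in electronic energy in the gas phase, the change from B3LYP-D3(BJ)/def2-SVP to M06-2X/6-311+G(d,p)//B3LYP-D3(BJ)/def2-SVP raises the barrier, counted from the separated molecules, by 4.4 kcal/mol, and in electronic energy in the gas phase, the change from B3LYP-D3(BJ)/def2-SVP to ωB97X-D/def2-TZVP//B3LYP-D3(BJ)/def2-SVP raises the barrier, counted from the separated molecules, by 4.9 kcal/mol.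

Continuum solvent models add a final variation, with two models for each of two solvents. The barrier, counted from the separated molecules, rises by 4.2 kcal/mol on the way from the gas phase into a conductor-like polarizable continuum model of acetonitrile, at B3LYP-D3(BJ)/def2-SVP, in electronic energy, and the barrier, counted from the separated molecules, rises by 4.0 kcal/mol on the way from the gas phase into the SMD (solvation model based on density) continuum model of acetonitrile, at B3LYP-D3(BJ)/def2-SVP, in electronic energy. For the second solvent, the barrier, counted from the separated molecules, rises by 2.3 kcal/mol on the way from the gas phase into a conductor-like polarizable continuum model of toluene, at B3LYP-D3(BJ)/def2-SVP, in electronic energy, and the barrier, counted from the separated molecules, rises by 2.7 kcal/mol on the way from the gas phase into the SMD (solvation model based on density) continuum model of toluene, at B3LYP-D3(BJ)/def2-SVP, in electronic energy.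

What remains is where the step leads. The step has a reaction energy of 19.8 kcal/mol at ωB97M-V/def2-TZVP//B3LYP-D3(BJ)/def2-SVP in the gas phase, in electronic energy, between the minima at the two ends of the path. The path also has a reaction energy of 27.4 kcal/mol at B3LYP-D3(BJ)/def2-SVP in the gas phase, in electronic energy, between the minima at the two ends of the path.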